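`C/[CH:5]=[N+:7](/C)[O-:2].FC[C:1]#[CH:4]>>C[C@H:5]1[N:7](C)[O:2][CH:4]=[C:1]1CF`

`C/[CH:5]=[N+:7](/C)[O-:2].c1coc(C[C:1]#[CH:4])n1>>C[C@H:5]1[N:7](C)[O:2][CH:4]=[C:1]1Cc1ncco1`

Taken from left to right as drawn, each of the two reactions is a 1,3-dipolar cycloaddition of a nitrone to an alkyne.

The single change between the two reactions lies in the alkyne: the fluoro member carries a fluorine atom on the methylene carbon attached to C1, and the oxazol-2-yl member carries on that methylene carbon an oxazol-2-yl group, bonded through its ring carbon between oxygen and nitrogen. On the left-hand side of each member stand two separate molecules: the nitrone, with its C5-N7 double bond and O2 attached to N7, and the terminal alkyne, with its C1-C4 triple bond. On the right-hand side of each member stands one molecule, with a ring of five atoms running through C5, N7, O2, C4 and C1. The right-hand side has two bonds that the left-hand side lacks: C5-C1 and O2-C4 are new bonds. No connection between atoms is gone. C5-N7 drops to a single bond, C1-C4 is a double bond on the right-hand side, and the formal charges on N7 and O2 are gone. The changed group sits on neither atom of these bonds: on the left-hand side it stands on the methylene carbon next to C1, and on the right-hand side it holds that place, next to the ring atom C1.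

Two reaction energies within 1.0 kcal/mol of each other are too close to call; otherwise the more negative one is named as the lower; the same structures, those optimised at B3LYP-D3(BJ)/def2-SVP, are used at both levels; the four reaction energies are electronic energies, computed for the gas phase; a reaction energy is, for both members, the difference between the separate, relaxed molecules of the two sides, left-hand side subtracted from right-hand side. The fluoro member's reaction energy at B3LYP-D3(BJ)/def2-SVP amounts to -51.7 kcal/mol, the oxazol-2-yl member's to -50.3 kcal/mol: a difference of 1.4 kcal/mol, and the fluoro member lies lower. At ωB97M-V/def2-TZVP the fluoro member shows a reaction energy of -50.8 kcal/mol, the oxazol-2-yl member one of -49.0 kcal/mol: a difference of 1.8 kcal/mol, and the fluoro member lies lower. Subtracting the fluoro member's reaction energy from the oxazol-2-yl member's gives the energy of a formal exchange: the oxazol-2-yl member's reaction forwards, the fluoro member's backwards. Putting ωB97M-V/def2-TZVP in place of B3LYP-D3(BJ)/def2-SVP shifts the fluoro member's reaction energy by +0.9 kcal/mol and the oxazol-2-yl member's by +1.3 kcal/mol: the difference goes from +1.4 kcal/mol to +1.8 kcal/mol, a change of 0.4 kcal/mol. From 451 reactions of this class 474 pairs were formed and counted: signs aside, the median is 1.0 kcal/mol for a reaction energy's shift and 0.7 kcal/mol for a difference's change, and 1.9 kcal/mol bounds the change in eight pairs out of ten; a lower member can be named at B3LYP-D3(BJ)/def2-SVP in 310 pairs: at ωB97M-V/def2-TZVP the same member is lower in 280, the other in 1, and the call is too close in 29; this pair is one of the pairs counted for the class. If a pair is a new one of this class, estimate the difference at ωB97M-V/def2-TZVP by the one at B3LYP-D3(BJ)/def2-SVP; eight times out of ten the two lie within 1.9 kcal/mol; the lower member stays the lower in 280 of 310 pairs that can be ranked; one reaction energy alone shifts by 1.0 kcal/mol in the median, more than the 0.7 kcal/mol of a difference but short of double; agreement between the two settings is counted; the accuracy of either level is a separate matter. In this pair the difference changes by 0.4 kcal/mol, within the rule's 1.9 kcal/mol; the fluoro member stays the lower member, at B3LYP-D3(BJ)/def2-SVP and at ωB97M-V/def2-TZVP.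

How often such an estimate holds was counted on some computed cases of the class; for further cases it may hold less often.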